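`COC(=O)[CH-:9][S@@+:3](C)[CH2:4][C:6](OC)=[CH2:1]>>COC(=O)[C@@H:9]([CH2:1][C:6](OC)=[CH2:4])[S:3]C`

`COC[C:6](=[CH2:1])[CH2:4][S@@+:3](C)[CH-:9]C(=O)OC>>COC[C:6]([CH2:1][C@@H:9](C(=O)OC)[S:3]C)=[CH2:4]`

As drawn, from left to right, either reaction is a [2,3]-sigmatropic rearrangement of an allylic sulfonium or ammonium ylide.

Same core in both reactions. Each starting molecule is an overall neutral ylide with its charges drawn on neighbouring atoms: S3 carries the plus, C9 carries the minus. C9 also holds a methyl ester and one hydrogen. S3 also holds a methyl group and the allyl chain, which runs from C4 to C6 to C1, with the double bond drawn between C6 and C1 at the terminal methylene. In the same step, C1-C9 forms and C4-S3 breaks. C1-C6 drops to a single bond and C6-C4 rises to a double bond.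

The one thing changed is the group on C6, the middle carbon of the chain. C6 is in neither of the two bonds that form or break; it stands next to C1 and C4, the carbons that carry them. In the methoxy member, the group's oxygen is bonded directly to C6. In the methoxymethyl member, a methylene carbon is bonded to C6, and the oxygen with its methyl hangs from that carbon.

Each product is an uncharged methyl ester. C9 now holds its hydrogen, the ester, C1 and a neutral thioether sulfur, S3, with its methyl. C1 leads to C6, which keeps its group and ends in the terminal methylene C4.

All barriers here come from one level, B3LYP-D3(BJ)/def2-SVP, in the gas phase; the zero of both barriers is the reactant at its lowest located minimum; two barriers that lie 1.0 kcal/mol or less apart count as too close to call; both kinds of energy are computed on one set of geometries, optimised at B3LYP-D3(BJ)/def2-SVP, with the harmonic frequencies from there; a free energy here means 298.15 K and an ideal gas at 1 atm for every molecule.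

The barriers in electronic energy are 9.8 kcal/mol for the methoxy member and 6.6 kcal/mol for the methoxymethyl member; the methoxymethyl member's is the lower by 3.2 kcal/mol.

The methoxy member comes to a barrier of 9.5 kcal/mol in free energy, the methoxymethyl member to one of 6.5 kcal/mol: the methoxymethyl member has the lower barrier, by 3.0 kcal/mol.

The barriers move by -0.3 kcal/mol for the methoxy member and by -0.1 kcal/mol for the methoxymethyl member between electronic energy and free energy; taken as the methoxymethyl member's barrier less the methoxy member's, the gap is -3.2 kcal/mol in electronic energy and -3.0 kcal/mol in free energy, a move of 0.2 kcal/mol.

Taking the counted pairs of the class together, 30 pairs of 38 reactions, 0.7 kcal/mol is the median size of a barrier's move and 0.3 kcal/mol that of a gap's; eight of ten gaps move by 0.6 kcal/mol or less; of the 15 pairs whose gap is called in electronic energy, the order in free energy is the same in 13, the reverse in none and too close to call in 2; this pair is among those counted.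

With a further pair of the class in view, the gap in electronic energy carries over to free energy as it is, within 0.6 kcal/mol in eight cases of ten; a single barrier is another matter: its median move, 0.7 kcal/mol, is at least twice the gap's, 0.3 kcal/mol; the 0.6 kcal/mol comes from the spread of the gaps' moves and says nothing of the error of the harmonic treatment.

This pair's own move of the gap, 0.2 kcal/mol, lies within the 0.6 kcal/mol that covers eight cases of ten; the order of the two holds, with the methoxymethyl member the lower in electronic energy as in free energy.

How often such an estimate holds was counted on some computed cases of the class; for further cases it may hold less often.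

Outside that comparison, on the same geometries, the more reliable ωB97M-V/def2-TZVP gives electronic barriers of 19.4 kcal/mol for the methoxy member and 14.6 kcal/mol for the methoxymethyl member.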